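On seeing `C=[CH:5][O:1][C:9](=C)[NH2:4]`, the forecaster thought of a vinyl carbon handed from oxygen to nitrogen inside a small ring. The drawn structures show what has to change. N4-C5 forms, C5-O1 breaks and C9-N4 breaks, and the products are `C=[C:9]=[O:1]` and `C=[CH:5][NH2:4]`. The four reacting atoms O1, C9, N4 and C5 make up a ring of four at the saddle point.

How high would such a step sit? The forecaster reasoned that a shift of this kind through a four-membered array is disfavoured by orbital symmetry. It reasoned further that the small ring would add to the cost. The forecaster argued that neither the amino group nor the oxygen could help by conjugation, because the pi systems would be twisted out of alignment. A very high barrier was therefore expected.

How long would the partial bonds be? The forecaster pictured C5 bridging oxygen and nitrogen at once, and it thought that this would force long partial bonds to both. The breaking and the forming bond were expected to be stretched to about the same length.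

Where would the transition state lie? The forecaster judged the transfer to be close to synchronous, and it assumed that the two sides would differ only moderately in energy. It should then be central.

What does the geometry look like at the saddle point? The calculation gives lengths of 1.77 Å for N4-C5 and 1.77 Å for C5-O1 and 1.47 Å for C9-N4 at the transition state.

What do bond orders mean in this text? For what comes next, the charges are IAO charges and the bond orders are of Wiberg's kind, in the IAO basis, at B3LYP-D3(BJ)/def2-SVP on the data set's geometries. The calculation gives an N4-C5 bond order of 0.59 at the transition state and a C5-O1 bond order of 0.52. For the third bond and its neighbour in the ring it gives a C9-N4 bond order of 0.92 and a C9-O1 bond order of 1.21.

How far has each bond come? By the calculated shares, N4-C5 has made 51% of its change in bond order, and C5-O1 has made 49% of its change in bond order. For the remaining bond, C9-N4 has made 19% of its change in bond order. Across the set, the three forming and breaking bonds have made 40% of their change in bond order on average.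

How does C9-N4 stand against the other two? In the calculation, at the transition state, N4-C5 is further along than C9-N4, and C5-O1 is further along than C9-N4 at the transition state.

Now the energies need a convention: unless something else is named, an energy here is an electronic energy at B3LYP-D3/TZVP in the gas phase, and a barrier is counted from the reactant as the data set optimised it on its own. The energies are the RGD1 data set's own, at B3LYP-D3/TZVP; the set assigned the saddle point to this reaction with a trained classifier and reports no path followed from it at a DFT level; bond orders and charges are ours, at B3LYP-D3(BJ)/def2-SVP on the data set's geometries.

How high is the saddle point? The calculation gives a barrier of 56.6 kcal/mol in electronic energy at B3LYP-D3/TZVP in the gas phase (above the reactant as the data set optimised it on its own).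

How do the two sides compare? The calculation gives a reaction energy of 5.7 kcal/mol in electronic energy at B3LYP-D3/TZVP in the gas phase (between the molecules of the two sides, each as the data set optimised it on its own). For the back reaction it gives a reverse barrier of 50.9 kcal/mol in electronic energy at B3LYP-D3/TZVP in the gas phase (above the separate products, each as the data set optimised it on its own).

What became of the guesses? On the height: the blind forecast of 58.0 kcal/mol for the barrier in electronic energy at B3LYP-D3/TZVP in the gas phase (above the reactant as the data set optimised it on its own) came out 1.4 kcal/mol too high, which counts as a hit.

On the forming bond: the blind forecast of 1.95 Å for N4-C5 at the transition state came out 0.18 Å too long.

On the breaking bond: the forecast of 1.90 Å for C5-O1 came out 0.13 Å too long, which counts as a hit.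

On the place of the saddle point between the two sides: the blind forecast that the transition state would be central does not hold: this is an early transition state.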